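`c1ccc([N+:1](=[CH2:7])[O-:5])cc1.CO[CH:4]=[CH2:8]>>CO[C@H:4]1[O:5][N:1](c2ccccc2)[CH2:7][CH2:8]1`

`CC[N+:1](=[CH2:7])[O-:5].CO[CH:4]=[CH2:8]>>CC[N:1]1[CH2:7][CH2:8][C@H:4](OC)[O:5]1`

Read from left to right, both reactions drawn here are of one class: each is a 1,3-dipolar cycloaddition of a nitrone to an alkene.

In the phenyl member and the ethyl member alike, the alkene partner is methyl vinyl ether: C4 bears the methoxy group and is double-bonded to the terminal methylene carbon C8. The partner that carries the dipole is in each case a nitrone, with a methylene carbon C7 double-bonded to a formally positive nitrogen N1, and a formally negative oxygen O5 singly bonded to N1. The drawn change is also shared. Two bonds form, C7-C8 and O5-C4, and each joins an end of the dipole to an end of the alkene. C7-N1 drops to a single bond, C8-C4 drops to a single bond, and the formal charges on N1 and O5 disappear. The one group that is changed sits on N1: a phenyl ring in the phenyl member, an ethyl group in the ethyl member. N1 takes up no new bond. It is an atom of the double bond C7-N1, and it stands directly next to O5 and C7, the two dipole atoms that do take up new bonds. Each product is a saturated five-membered ring of N1, O5, C4, C8 and C7, with the methoxy group on C4 and O5 bonded to N1.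

A gap is called only where it is larger than 1.0 kcal/mol; one set of geometries, from the gas phase, serves both media; the numbers compared are electronic energies at B3LYP-D3(BJ)/def2-SVP; both members' barriers are counted from the separated molecules. The members are compared by their endo transition states, and the exo ones are left out.

The phenyl member's barrier stands at 2.0 kcal/mol and the ethyl member's at 7.3 kcal/mol in the gas phase; the phenyl member's is the lower by 5.3 kcal/mol.

In a conductor-like polarizable continuum model of toluene one finds a barrier of 3.3 kcal/mol for the phenyl member and of 9.0 kcal/mol for the ethyl member; between the two lies a gap of 5.7 kcal/mol, the phenyl member being the lower.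

Set against the gas phase, the conductor-like model of toluene moves the phenyl member's barrier by +1.3 kcal/mol and the ethyl member's by +1.7 kcal/mol: the gap (the ethyl member's barrier less the phenyl member's) goes from +5.3 kcal/mol to +5.7 kcal/mol and so moves by 0.4 kcal/mol.

Across 211 counted pairs of 286 reactions in this class, the median size of a barrier's move is 1.6 kcal/mol, that of a gap's move 0.3 kcal/mol; 0.5 kcal/mol or less is the move of eight gaps in ten; counted over the 136 pairs whose gap is called in the gas phase: the same order in the conductor-like model of toluene in 125, the other order in none, too close to call in 11; the count takes in this pair too.

When a further pair of the class is taken up, the gap in the conductor-like model of toluene is estimated as the gap in the gas phase, plus or minus 0.5 kcal/mol in eight cases of ten; a barrier by itself moves by 1.6 kcal/mol in the median, at least twice as far as a gap (0.3 kcal/mol); how true the continuum model is lies outside these numbers.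

The gap of this pair moves by 0.4 kcal/mol, which lies within the 0.5 kcal/mol that covers eight cases of ten; the order of the two holds, with the phenyl member the lower in the gas phase as in the conductor-like model of toluene.

How often such an estimate holds was counted on some computed cases of the class; for further cases it may hold less often.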